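For the step `CC[C@@H:1](CC#N)[C:2](=O)[CH:4]=[N+:5]=[N-:8]>>CC[C@@H:1](CC#N)[CH:4]=[C:2]=O.[N:5]#[N:8]`, how high is the barrier, and how far does that number differ from level to level?

The bond C1-C4 forms, while C1-C2 and C4-N5 break. C2-C4 rises to a double bond, and N5-N8 becomes the triple bond of `[N:5]#[N:8]`. C1 carries the ethyl and cyanomethyl groups and starts out on the carbonyl carbon C2. It ends on C4, the carbon that bears the diazo nitrogen N5. In `CC[C@H:1]([CH:4]=[C:2]=O)CC#N`, C4 carries C1 and is doubly bonded to C2, which keeps its oxygen. As drawn, from left to right, this step is a Wolff rearrangement.

The saddle point and the minima on both sides were optimised at B3LYP-D3(BJ)/def2-SVP, and each further level is a single point on those geometries. How high does that saddle point stand above the reactant, what does the whole step release, and how far do these two numbers differ from one level to another? Energies are given in electronic energy at B3LYP-D3(BJ)/def2-SVP in the gas phase, unless something else is named, and a barrier is counted from the reactant at its lowest located minimum. The calculation finds a barrier in electronic energy above the reactant at its lowest located minimum at B3LYP-D3(BJ)/def2-SVP in the gas phase that comes to 48.3 kcal/mol. The whole step comes with a reaction energy of -22.0 kcal/mol in electronic energy between the separate, relaxed molecules of the two sides at B3LYP-D3(BJ)/def2-SVP in the gas phase.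

What do the single points make of this saddle point? Two levels that share one basis set come first. The first of the pair yields a barrier in electronic energy above the reactant at its lowest located minimum at B3LYP/6-31G(d)//B3LYP-D3(BJ)/def2-SVP in the gas phase that comes to 45.6 kcal/mol. For the whole step it has a reaction energy of -26.3 kcal/mol in electronic energy between the separate, relaxed molecules of the two sides at B3LYP/6-31G(d)//B3LYP-D3(BJ)/def2-SVP in the gas phase. Set against B3LYP-D3(BJ)/def2-SVP, B3LYP/6-31G(d)//B3LYP-D3(BJ)/def2-SVP lowers the barrier, counted from the reactant at its lowest located minimum, by 2.7 kcal/mol, both in electronic energy in the gas phase.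

The second of the pair brings a barrier in electronic energy above the reactant at its lowest located minimum at B3LYP-D3(BJ)/6-31G(d)//B3LYP-D3(BJ)/def2-SVP in the gas phase that comes to 45.3 kcal/mol. Its figure for the whole step is a reaction energy of -23.2 kcal/mol in electronic energy between the separate, relaxed molecules of the two sides at B3LYP-D3(BJ)/6-31G(d)//B3LYP-D3(BJ)/def2-SVP in the gas phase. Set against B3LYP-D3(BJ)/def2-SVP, B3LYP-D3(BJ)/6-31G(d)//B3LYP-D3(BJ)/def2-SVP lowers the barrier, counted from the reactant at its lowest located minimum, by 3.1 kcal/mol, both in electronic energy in the gas phase.

Next stand two levels that also share a basis set. The first of these two yields a barrier in electronic energy above the reactant at its lowest located minimum at B3LYP-D3(BJ)/def2-TZVP//B3LYP-D3(BJ)/def2-SVP in the gas phase that comes to 42.8 kcal/mol. The whole step then comes with a reaction energy of -27.6 kcal/mol in electronic energy between the separate, relaxed molecules of the two sides at B3LYP-D3(BJ)/def2-TZVP//B3LYP-D3(BJ)/def2-SVP in the gas phase. Set against B3LYP-D3(BJ)/def2-SVP, B3LYP-D3(BJ)/def2-TZVP//B3LYP-D3(BJ)/def2-SVP lowers the barrier, counted from the reactant at its lowest located minimum, by 5.6 kcal/mol, both in electronic energy in the gas phase.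

The second of these two brings a barrier in electronic energy above the reactant at its lowest located minimum at PBE0-D3(BJ)/def2-TZVP//B3LYP-D3(BJ)/def2-SVP in the gas phase that comes to 47.8 kcal/mol. For the whole step it has a reaction energy of -23.7 kcal/mol in electronic energy between the separate, relaxed molecules of the two sides at PBE0-D3(BJ)/def2-TZVP//B3LYP-D3(BJ)/def2-SVP in the gas phase. Set against B3LYP-D3(BJ)/def2-SVP, PBE0-D3(BJ)/def2-TZVP//B3LYP-D3(BJ)/def2-SVP moves the barrier, counted from the reactant at its lowest located minimum, by 0.5 kcal/mol, which counts as about the same, both in electronic energy in the gas phase.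

The round closes with one further single point. This one yields a barrier in electronic energy above the reactant at its lowest located minimum at ωB97X-D/6-311+G(d,p)//B3LYP-D3(BJ)/def2-SVP in the gas phase that comes to 42.8 kcal/mol. Its figure for the whole step is a reaction energy of -29.9 kcal/mol in electronic energy between the separate, relaxed molecules of the two sides at ωB97X-D/6-311+G(d,p)//B3LYP-D3(BJ)/def2-SVP in the gas phase. Set against B3LYP-D3(BJ)/def2-SVP, ωB97X-D/6-311+G(d,p)//B3LYP-D3(BJ)/def2-SVP lowers the barrier, counted from the reactant at its lowest located minimum, by 5.5 kcal/mol, both in electronic energy in the gas phase.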